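Notes to self on the formyl shift in `C[C@:5](O)([CH:8]=O)[C:2](=[O:9])O`. Start with what sits where. C5 is a quaternary carbon carrying a methyl group, a hydroxyl group, the formyl carbon C8 and the carboxyl carbon C2. C2 bears its own hydroxyl group and the carbonyl oxygen O9. So C8 and O9 are both attached to the C5-C2 unit, one at each end, and the product `C/[C:5](O)=[C:2](/O)[O:9][CH:8]=O` has the formyl group on O9. With labels the whole step is `C[C@:5](O)([CH:8]=O)[C:2](O)=[O:9]>>C/[C:5](O)=[C:2](/O)[O:9][CH:8]=O`.

Bookkeeping from the drawings: C8-O9 forms and C5-C8 breaks. C5-C2 rises to a double bond, and C2-O9 drops to a single bond. At the saddle point the reacting atoms C5, C8, O9 and C2 make a ring of four atoms. The stereocentre at C5 is gone in the product, where C5 is an alkene carbon.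

The saddle point and the minima on both sides were optimised at B3LYP-D3(BJ)/def2-SVP; every other level is a single point on those structures. Questions for later: how high is the climb for this shift, and how much does the number move when the level changes?

Convention for the energies: what follows is electronic energy at B3LYP-D3(BJ)/def2-SVP in the gas phase wherever nothing else is named, with each barrier counted from the minimum at the reactant end of the path.

Shifts come before absolute values, taking the levels in the order of their names. Leaving out the dispersion term while keeping the basis set, going from B3LYP-D3(BJ)/def2-SVP to B3LYP/def2-SVP//B3LYP-D3(BJ)/def2-SVP, in electronic energy in the gas phase, moves the barrier, counted from the minimum at the reactant end of the path, by 0.1 kcal/mol, which counts as about the same. For the next level in the series, going from B3LYP-D3(BJ)/def2-SVP to M06-2X/def2-TZVP//B3LYP-D3(BJ)/def2-SVP, in electronic energy in the gas phase, moves the barrier, counted from the minimum at the reactant end of the path, by 0.1 kcal/mol, which counts as about the same. For the remaining one, going from B3LYP-D3(BJ)/def2-SVP to ωB97M-V/def2-TZVP//B3LYP-D3(BJ)/def2-SVP, in electronic energy in the gas phase, raises the barrier, counted from the minimum at the reactant end of the path, by 2.0 kcal/mol.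

Now the barriers themselves, in that order of levels. The optimisation level has a barrier of 52.9 kcal/mol in electronic energy above the minimum at the reactant end of the path at B3LYP-D3(BJ)/def2-SVP in the gas phase. The single point that follows comes out as a barrier of 52.8 kcal/mol in electronic energy above the minimum at the reactant end of the path at B3LYP/def2-SVP//B3LYP-D3(BJ)/def2-SVP in the gas phase. Next in line is a barrier of 53.0 kcal/mol in electronic energy above the minimum at the reactant end of the path at M06-2X/def2-TZVP//B3LYP-D3(BJ)/def2-SVP in the gas phase. The series closes with a barrier of 54.9 kcal/mol in electronic energy above the minimum at the reactant end of the path at ωB97M-V/def2-TZVP//B3LYP-D3(BJ)/def2-SVP in the gas phase.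

How does the product end of the path sit against the reactant end? The geometry's own level yields a 10.9 kcal/mol reaction energy in electronic energy between the minima at the two ends of the path at B3LYP-D3(BJ)/def2-SVP in the gas phase. Then comes a 9.6 kcal/mol reaction energy in electronic energy between the minima at the two ends of the path at B3LYP/def2-SVP//B3LYP-D3(BJ)/def2-SVP in the gas phase. The third entry is a 10.7 kcal/mol reaction energy in electronic energy between the minima at the two ends of the path at M06-2X/def2-TZVP//B3LYP-D3(BJ)/def2-SVP in the gas phase. The fourth entry is a 13.7 kcal/mol reaction energy in electronic energy between the minima at the two ends of the path at ωB97M-V/def2-TZVP//B3LYP-D3(BJ)/def2-SVP in the gas phase.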